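`O=[C:6]1[O:3][C@@H:4]2[CH:2]=[CH:1][C@@:10]1(Cl)[C:9](c1ccco1)=[CH:8]2>>O=[C:6]=[O:3].Cl[c:10]1[cH:1][cH:2][cH:4][cH:8][c:9]1-c1ccco1`

`O=[C:6]1[O:3][C@H:4]2[CH:2]=[CH:1][C@:10]1(C(F)(F)F)[C:9](c1ccco1)=[CH:8]2>>O=[C:6]=[O:3].FC(F)(F)[c:10]1[cH:1][cH:2][cH:4][cH:8][c:9]1-c1ccco1`

One class holds both reactions shown: taken from left to right as drawn, either one is a retro-Diels-Alder loss of carbon dioxide from the bicyclic adduct of a 2-pyrone and an alkyne.

Between the two drawings I see one change: the chloro member carries a chlorine atom on C10, and the trifluoromethyl member carries a trifluoromethyl group there. Everything else I read off the drawings serves for both members. On the left-hand side stands one bicyclic molecule: a six-membered carbon ring of C10, C1, C2, C4, C8 and C9, bridged between C10 and C4 by C6 and O3. C6 carries the carbonyl oxygen, C9 carries a furan ring, and the drawn double bonds of the carbon ring are C1-C2 and C9-C8. On the right-hand side stand two molecules: carbon dioxide, made up of C6, O3 and the carbonyl oxygen, and a benzene ring built from the six ring carbons.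

Two bonds are gone: C10-C6 breaks and C4-O3 breaks. No pair of atoms is joined on the right that was not joined on the left. O3-C6 rises to a double bond. C10-C1, C10-C9, C2-C4 and C4-C8 gain double-bond character in the benzene ring, and C1-C2 and C9-C8 become ring bonds of that benzene.

The changed group sits on C10 on each side. On the left, C10 is an atom whose bond breaks, as one end of C10-C6, and C4, the carbon end of C4-O3, stands opposite it in the six-membered ring. On the right, the group stands on a benzene carbon next to C9 and its furan ring.

For both members the reaction energy is taken between the separate, relaxed molecules of the two sides, right-hand side less left-hand side; lower means more negative or less positive, and a lower member is named only where the two differ by more than 1.0 kcal/mol; the same structures, those optimised in the gas phase, are used in both media; what is compared throughout is the electronic reaction energy at B3LYP-D3(BJ)/def2-SVP.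

In the gas phase the reaction energy of the chloro member is -51.8 kcal/mol and that of the trifluoromethyl member -49.1 kcal/mol: the chloro member is lower in reaction energy by 2.7 kcal/mol.

The chloro member's reaction energy in a conductor-like polarizable continuum model of acetonitrile amounts to -48.7 kcal/mol, the trifluoromethyl member's to -46.3 kcal/mol, so that the chloro member lies 2.4 kcal/mol lower.

The difference, the trifluoromethyl member's reaction energy less the chloro member's, is what a formal exchange would cost or give: the trifluoromethyl member's reaction forwards together with the chloro member's backwards.

The shifts from the gas phase to the conductor-like model of acetonitrile are +3.1 kcal/mol (the chloro member) and +2.8 kcal/mol (the trifluoromethyl member); the difference was +2.7 kcal/mol and becomes +2.4 kcal/mol: a change of 0.3 kcal/mol.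

In this class, where 329 pairs of 247 reactions are counted, the median shift of a reaction energy is 3.1 kcal/mol in size, the median change of a difference 0.3 kcal/mol; eight in ten differences change by 0.5 kcal/mol or less; a lower member can be named in the gas phase in 250 pairs: in the conductor-like model of acetonitrile the same member is lower in 237, the other in none, and the call is too close in 13; this pair was itself counted for the class.

If a further pair from the class is to be judged, estimate the difference in the conductor-like model of acetonitrile by the one in the gas phase; eight times out of ten the two lie within 0.5 kcal/mol; in 237 of the 250 ranked pairs the lower member stays the same; for a single reaction energy the median shift is 3.1 kcal/mol: at least twice a difference's 0.3 kcal/mol; whether the continuum model is right in itself, these counts do not say.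

This pair: a change of 0.3 kcal/mol in the difference, within the 0.5 kcal/mol that covers eight pairs in ten; and the chloro member keeps the lower reaction energy from the gas phase to the conductor-like model of acetonitrile.

How often such an estimate holds was counted on some computed cases of the class; for further cases it may hold less often.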